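`C(C[N:5](C[C@H]1CN(C/C1=N/OC)c1c(OC)c2n(C3CC3)cc(c(c2cc1F)=O)C(O)=O)C1CC1)C[CH2:3][Br:8]`

The bonds to look at are N5-C3 and C3-Br8, and the drawing to read them from is `C(C[N:5](C[C@H]1CN(C/C1=N/OC)c1c(OC)c2n(C3CC3)cc(c(c2cc1F)=O)C(O)=O)C1CC1)C[CH2:3][Br:8]>>C1(=N/OC)/[C@H](CN(C1)c1c(cc2c(=O)c(cn(C3CC3)c2c1OC)C(O)=O)F)C[N+:5]1(C2CC2)CCC[CH2:3]1.[Br-:8]`. On the left, N5 has no bond to C3, and C3 holds Br8. On the right, N5-C3 is a new bond, C3-Br8 is lost, and bromide stands on its own. What happens here is a displacement of bromide by an amine of the same chain, which closes a ring.

Now the neighbours of the reacting atoms. N5 carries a cyclopropyl ring, a methylene group that links it to the ring bearing the oxime ether, and the bromobutyl chain. Three methylene groups sit between N5 and C3. C3 is a methylene end with two hydrogens besides Br8. In the product, N5 has four carbon neighbours and a formal positive charge. The new ring in the product has five atoms. None of the bonds to the fluorine, the carboxylic acid or the methoxy groups changes in the drawing.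

What does a bench chemist want to know next? How long are the two changing bonds at the transition state, and how much bonding does each show there? The reactant has C3-Br8 measuring 1.96 Å in the path's first minimum. The saddle point shows 2.05 Å for N5-C3 and 2.55 Å for C3-Br8 at the transition state. The product has an N5-C3 length of 1.52 Å in the path's last minimum.

For the bonding question, Wiberg bond orders stem from GFN2-xTB. The saddle point has N5-C3 with a bond order of 0.34 in the transition structure and C3-Br8 with a bond order of 0.52.

How high is the barrier, and what is the energy balance of the step? The source of energies and structures is OrbMol v2, which is a neural network potential. For this step, gas-phase free energy (low modes treated after Grimme, 1 atm and 298 K) is meant, measured from the path's first minimum, unless noted. The climb comes out as a 28.3 kcal/mol barrier. For the balance, the calculation finds a reaction energy of 6.1 kcal/mol from one end of the path to the other, with the products together as an ion pair. The path was followed from one initial conformer. The potential approximates ωB97M-V/def2-TZVPD. The uphill reaction energy belongs to the gas phase. A polar solvent stabilises the ammonium and bromide ions, and there such a ring closure runs downhill.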